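Take the drawing first: `FC(F)(F)[C:9]([CH:7]=[CH2:8])=[CH2:2].CCC(=O)[C:6](C)=[CH2:5]>>CCC(=O)[C@@:6]1(C)[CH2:8][CH:7]=[C:9](C(F)(F)F)[CH2:2][CH2:5]1`. In the first partner a trifluoromethyl group sits on C9, an inner carbon of the chain C2, C9, C7, C8, and C2 and C8 are bare methylene ends. In the second partner C6 carries a methyl group and a propanoyl group, and its neighbour C5 is a methylene end. What has to change? C8-C6 and C2-C5 form, and C7-C9 rises to a double bond. C8-C7, C9-C2 and C6-C5 each drop to a single bond. As drawn, from left to right, this step is a Diels-Alder reaction. The saddle point at issue is the exo one.

What should such a step cost? The forecaster reasoned that the trifluoromethyl group would make the diene a poor donor. It reasoned that the ketone would draw electrons from the other partner too, so that the orbital interaction across the forming bonds should be weak. The forecaster expected the fully substituted C6 to raise the barrier further. And what should the step release? The forecaster reasoned that exchanging two pi bonds for two sigma bonds should be strongly exothermic. It expected the new quaternary centre beside the ketone and the lost conjugation of carbonyl and alkene to trim that gain.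

Before any number is trusted, one must ask what it counts. What follows is electronic energy at ωB97M-V/def2-TZVP on geometries from B3LYP-D3(BJ)/def2-SVP in the gas phase, with each barrier counted from the separated molecules, wherever nothing else is named. On those terms the step faces a barrier that comes to 16.6 kcal/mol in electronic energy above the separated molecules at ωB97M-V/def2-TZVP//B3LYP-D3(BJ)/def2-SVP in the gas phase. The blind forecast of 25.0 kcal/mol for the barrier in electronic energy above the separated molecules at ωB97M-V/def2-TZVP//B3LYP-D3(BJ)/def2-SVP in the gas phase proved 8.4 kcal/mol too high.

Where does the count begin, though? The partners also form a complex, and that minimum offers a second zero, with a barrier that comes to 20.5 kcal/mol in electronic energy above the complex of the two partners at ωB97M-V/def2-TZVP//B3LYP-D3(BJ)/def2-SVP in the gas phase. The same question can go to the level that made the geometries. Counted from the complex of the two partners the barrier in electronic energy at B3LYP-D3(BJ)/def2-SVP in the gas phase is 5.5 kcal/mol higher than counted from the separated molecules. One caution: in a basis of this size each partner borrows the other's basis functions once the two are close, which lowers the complex and the transition state by a few kcal/mol against the separated molecules (basis-set superposition).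

That leaves the method itself: what happens when only the energy evaluation is exchanged? Keeping the structures of the saddle point and of the minima on both sides as B3LYP-D3(BJ)/def2-SVP gave them, the barrier in electronic energy above the separated molecules in the gas phase is 8.7 kcal/mol at B3LYP-D3(BJ)/def2-SVP, 13.2 kcal/mol at B3LYP-D3(BJ)/def2-TZVP, 7.1 kcal/mol at PBE0-D3(BJ)/def2-SVP, 12.6 kcal/mol at ωB97X-D/def2-SVP and 16.6 kcal/mol at ωB97M-V/def2-TZVP. Each step can be checked on its own. Take the basis set: in electronic energy in the gas phase, the change from B3LYP-D3(BJ)/def2-SVP to B3LYP-D3(BJ)/def2-TZVP//B3LYP-D3(BJ)/def2-SVP raises the barrier, counted from the separated molecules, by 4.5 kcal/mol. Then a second functional: in electronic energy in the gas phase, the change from B3LYP-D3(BJ)/def2-SVP to PBE0-D3(BJ)/def2-SVP//B3LYP-D3(BJ)/def2-SVP lowers the barrier, counted from the separated molecules, by 1.6 kcal/mol. And a third: in electronic energy in the gas phase, the change from B3LYP-D3(BJ)/def2-SVP to ωB97X-D/def2-SVP//B3LYP-D3(BJ)/def2-SVP raises the barrier, counted from the separated molecules, by 3.9 kcal/mol.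

Where does the step lead? The path has a -41.4 kcal/mol reaction energy in electronic energy between the minima at the two ends of the path at B3LYP-D3(BJ)/def2-SVP in the gas phase. The same two ends carry a -44.4 kcal/mol reaction energy in electronic energy between the minima at the two ends of the path at ωB97M-V/def2-TZVP//B3LYP-D3(BJ)/def2-SVP in the gas phase. The separated species show a -48.3 kcal/mol reaction energy in electronic energy between the separate, relaxed molecules of the two sides at ωB97M-V/def2-TZVP//B3LYP-D3(BJ)/def2-SVP in the gas phase. The blind forecast of -33.0 kcal/mol for the reaction energy in electronic energy between the separate, relaxed molecules of the two sides at ωB97M-V/def2-TZVP//B3LYP-D3(BJ)/def2-SVP in the gas phase proved 15.3 kcal/mol too high.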